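Let us begin with what is drawn on the board: `C[Si](C)(C)[N:7]=[N+:4]=[N-:9]` and `CC(=O)N[CH:5]=[CH2:1]`. What sits on the reacting atoms? In the azide, the trimethylsilyl group stands on N7, N4 is the middle nitrogen, and N9 is the bare terminal nitrogen. In the alkene, C5 carries the acetamido group through its nitrogen, and C1 is a methylene end.

How can these ends meet? There are two ways, and two bonds form in each. On the substituted carbon at substituted nitrogen path, N7-C5 and N9-C1 form, giving `CC(=O)N[C@@H:5]1[CH2:1][N:9]=[N:4][N:7]1[Si](C)(C)C`. On the substituted carbon at terminal nitrogen path, N7-C1 and N9-C5 form, giving `CC(=O)N[C@@H]1CN([Si](C)(C)C)N=N1`. In each case the reacting atoms form a ring of five atoms at the transition state.

What would you guess from the structures alone? The forecaster reasoned that the lone pair of the acetamido nitrogen would push electron density onto C1. It reasoned that C1 would then be the nucleophilic end of the alkene and that C5 would accept electron density. The forecaster thought that N9 would be the electrophilic end of the azide and that N7 would be the lone-pair-rich end. The forecaster expected that pairing C1 with N9 would bring the most nucleophilic carbon to the most electrophilic nitrogen. The rival pairing would set electron-rich carbon against electron-rich nitrogen, and the forecaster argued that it would give up the charge-transfer stabilisation. The forecaster expected that the substituted carbon at substituted nitrogen path would have the lower barrier. It guessed a definite size for the gap between the two barriers.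

The level is ωB97M-V/def2-TZVP//B3LYP-D3(BJ)/def2-SVP in the gas phase and the energies are given in electronic energy, unless something else is named; a barrier is counted from the separated molecules. On the order of the two paths, the blind forecast that the substituted carbon at substituted nitrogen path would have the lower barrier holds: the barrier in electronic energy above the separated molecules at ωB97M-V/def2-TZVP//B3LYP-D3(BJ)/def2-SVP in the gas phase on the substituted carbon at substituted nitrogen path, 20.7 kcal/mol, is lower than that on the substituted carbon at terminal nitrogen path, 23.8 kcal/mol. The blind forecast of 3.0 kcal/mol for the gap by which the substituted carbon at substituted nitrogen path would lie below the other, both barriers taken in electronic energy above the separated molecules at ωB97M-V/def2-TZVP//B3LYP-D3(BJ)/def2-SVP in the gas phase, came out 0.1 kcal/mol too small, which counts as a hit.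

Setting the two paths side by side, the barrier in electronic energy above the separated molecules at ωB97M-V/def2-TZVP//B3LYP-D3(BJ)/def2-SVP in the gas phase of the substituted carbon at terminal nitrogen path lies 3.1 kcal/mol above that of the substituted carbon at substituted nitrogen path. The substituted carbon at substituted nitrogen path is favoured over the substituted carbon at terminal nitrogen path, of the paths computed. For comparison, the barrier in electronic energy above the separated molecules at B3LYP-D3(BJ)/def2-SVP in the gas phase on the substituted carbon at substituted nitrogen path, 14.1 kcal/mol, is lower than that on the substituted carbon at terminal nitrogen path, 17.3 kcal/mol. What about the two products? The reaction energy in electronic energy between the separate, relaxed molecules of the two sides at ωB97M-V/def2-TZVP//B3LYP-D3(BJ)/def2-SVP in the gas phase on the substituted carbon at terminal nitrogen path, -22.4 kcal/mol, is higher than that on the substituted carbon at substituted nitrogen path, -25.4 kcal/mol.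

Now, what do the two transition states look like? The bond orders are of Wiberg's kind, in the IAO basis and the charges are IAO charges, at B3LYP-D3(BJ)/def2-SVP. Their place on the path is the same kind in each case: the transition state is central in both paths. How far have the forming bonds come? The mean share of their change in bond order that the two forming bonds have made at the transition state of the substituted carbon at substituted nitrogen path, 40%, and that at the transition state of the substituted carbon at terminal nitrogen path, 41%, are about the same. And how evenly do they form? The synchronicity at the transition state of the substituted carbon at substituted nitrogen path, 0.88, is smaller than that at the transition state of the substituted carbon at terminal nitrogen path, 0.94.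

Next, look at the atoms of the forming bonds. On the substituted carbon at substituted nitrogen path the calculation places -0.21 e on N9 at the transition state of the substituted carbon at substituted nitrogen path, 0.00 e on C5 and -0.31 e on C1. On the substituted carbon at terminal nitrogen path it places -0.23 e on N9 at the transition state of the substituted carbon at terminal nitrogen path, -0.26 e on C1 and -0.06 e on C5. What about N7, the atom that carries the silyl group? The charge on N7 at the transition state of the substituted carbon at substituted nitrogen path, -0.46 e, is more negative than that at the transition state of the substituted carbon at terminal nitrogen path, -0.41 e. Does the barrier go along with the charge on N7 at the transition state?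

In this pair the lower barrier in electronic energy above the separated molecules at ωB97M-V/def2-TZVP//B3LYP-D3(BJ)/def2-SVP in the gas phase goes with the more negative charge on N7 at the transition state.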